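What the forecaster could see was the reaction as drawn, `CC[N:8]=[N+:5]=[N-:4].Fc1cccc([C:9]#[CH:1])c1>>CC[n:8]1[n:5][n:4][c:9](-c2cccc(F)c2)[cH:1]1`, with its labels and the bonds that change. What it could not see was any number from a calculation: no energy, no length, no charge.

The step drawn here, read from left to right, is a 1,3-dipolar cycloaddition of an azide to an alkyne.

Partner A is `CC[N:8]=[N+:5]=[N-:4]`, which bears N4, N5 and N8, and partner B is `[CH:1]#[C:9]c1cccc(F)c1`, which bears C1 and C9.

Which atoms meet which? On the left, N8 carries the ethyl group and is joined to N5, the central nitrogen with the formal positive charge. N5 is joined in turn to the terminal nitrogen N4, which has the formal negative charge. In the other molecule, C9 carries the fluorophenyl ring, and C1 is the alkyne end that bears hydrogen. On the right stands a ring of five atoms: N8, N5, N4, C9 and C1. Two bonds form, N8-C1 and N4-C9. The ethyl group stays on N8, and the fluorophenyl ring stays on C9.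

What should the two new contacts look like at the top of the climb? The forecaster mistook N4 for the azide's most nucleophilic end, which is in fact the substituted nitrogen N8. It expected N4-C9 to be the more developed contact and N8-C1 to be the longer of the pair. Both should lie in the range of forming nitrogen-carbon bonds in cycloadditions.

Where on the path should the transition state lie? The forecaster reasoned that a strongly exothermic step would reach its transition state early, with long forming bonds.

How high should the barrier be? The forecaster reasoned that the aryl ring should help the alkyne somewhat. It also reasoned that an alkyl azide should be a poor partner, and that this should weigh more heavily on the barrier.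

Now to the calculation, and to the geometry of the saddle point. The optimised structure has a single imaginary frequency of 421i cm-1. The path runs in one stage.

What are the two forming bonds like there? The optimised geometry has N8-C1 at 2.13 Å at the transition state; the forecast of 2.28 Å for N8-C1 came out 0.15 Å too long, which counts as a hit. On the other side of the ring stands N4-C9 at 2.29 Å; the forecast of 2.18 Å for N4-C9 came out 0.11 Å too short, which counts as a hit. N8-C1 at the transition state, 2.13 Å, is shorter than N4-C9, 2.29 Å. The forecaster's guess that N8-C1 would be the longer of the pair did not hold. The finished ring has N8-C1 at 1.36 Å at the product end of the path and N4-C9 at 1.37 Å. As for the motion across the saddle point, N8-C1 makes up 47% of the stretching of the two forming bonds in the imaginary mode, and N4-C9 makes up 53% of the stretching of the two forming bonds in the imaginary mode.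

How far have the bonds come at that point? For this question, by bond order is meant the Wiberg bond order in the IAO basis, by charge the IAO charge, at B3LYP-D3(BJ)/def2-SVP. The new contacts carry an N8-C1 bond order of 0.30 at the transition state and an N4-C9 bond order of 0.26. Within the partners, the calculation has an N8-N5 bond order of 1.46, an N5-N4 bond order of 2.15 and a C1-C9 bond order of 2.50. N8-C1 has made 23% of its change in bond order, and N4-C9 has made 20% of its change in bond order. The two forming bonds have made 21% of their change in bond order on average. The blind forecast that the transition state would be early holds: this is an early transition state. N8-C1 and N4-C9 are about equally far along at the transition state.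

Does charge pass between the two molecules on the way up? Partner A has given up 0.04 e of charge at the transition state, and partner B has taken up 0.04 e of charge at the transition state. Turning to the frontier orbitals of the separate molecules, the gap from the HOMO of partner B to the LUMO of partner A at B3LYP-D3(BJ)/def2-SVP, 6.0 eV, is larger than the gap from the HOMO of partner A to the LUMO of partner B at B3LYP-D3(BJ)/def2-SVP, 5.6 eV.

That leaves the energies. Unless something else is named, an energy here is an electronic energy at ωB97M-V/def2-TZVP on geometries from B3LYP-D3(BJ)/def2-SVP in the gas phase and a barrier is counted from the separated molecules.

A first figure for the climb is a 14.5 kcal/mol barrier in electronic energy above the separated molecules at B3LYP-D3(BJ)/def2-SVP in the gas phase. What does it cost to bring each partner into shape, and what do the two give back? The electronic distortion energy of partner B at B3LYP-D3(BJ)/def2-SVP in the gas phase, 9.3 kcal/mol, is smaller than that of partner A, 17.0 kcal/mol. The 17.0 kcal/mol of electronic energy to distort partner A, the 9.3 kcal/mol of electronic energy to distort partner B and the electronic interaction energy of -11.8 kcal/mol between them add up to the barrier of 14.5 kcal/mol in electronic energy above the separated molecules at B3LYP-D3(BJ)/def2-SVP in the gas phase.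

Across the whole step, from one side of the arrow to the other, the calculation has a reaction energy that comes to -76.5 kcal/mol in electronic energy between the separate, relaxed molecules of the two sides at ωB97M-V/def2-TZVP//B3LYP-D3(BJ)/def2-SVP in the gas phase.

Last comes a 19.8 kcal/mol barrier in electronic energy above the separated molecules at ωB97M-V/def2-TZVP//B3LYP-D3(BJ)/def2-SVP in the gas phase. The blind forecast of 24.5 kcal/mol for the barrier in electronic energy above the separated molecules at ωB97M-V/def2-TZVP//B3LYP-D3(BJ)/def2-SVP in the gas phase came out 4.7 kcal/mol too high.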